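`CC(=O)N(C)[C:9]1=[CH:6][CH:10]=[C:2](C)[CH2:7][S:1](=O)(=O)[CH2:4]1`

Two methylene carbons, C4 and C7, stand on the sulfonyl sulfur S1 in `CC(=O)N(C)[C:9]1=[CH:6][CH:10]=[C:2](C)[CH2:7][S:1](=O)(=O)[CH2:4]1>>CC(=O)N(C)[C:9](/[CH:6]=[CH:10]\[C:2](C)=[CH2:7])=[CH2:4].O=[S:1]=O`, and S1 also carries two oxygens. As drawn, from left to right, this step is a cheletropic loss of sulfur dioxide from a 2,7-dihydrothiepine 1,1-dioxide to a hexa-1,3,5-triene whose middle double bond is cis along the chain.

What lies next to those two methylene carbons? On the C4 side stands C9, a ring carbon that bears the nitrogen of an amide; that nitrogen carries a methyl group and an acetyl group. On the C7 side stands C2, a ring carbon that bears a methyl group.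

How is the rest of the ring built? The seven ring atoms run S1, C4, C9, C6, C10, C2, C7 and back to S1. C9 is joined to C6 by a double bond, C10 to C2 by another, and C6 and C10, each with one hydrogen, are linked by a single bond.

Which bonds break? Two bonds break, C7-S1 and C4-S1, and the ring opens. S1 departs with its two oxygens as sulfur dioxide, a molecule in which sulfur is bonded to oxygen alone.

What is new in the open chain `[CH2:7]=[C:2](C)/[CH:10]=[CH:6]\[C:9](=[CH2:4])N(C)C(C)=O`? C9-C4 and C7-C2 rise to double bonds. C4 and C7 are now methylene ends, each with two hydrogens. C10-C6 rises to a double bond, while C6-C9 and C2-C10 drop to single bonds.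

Electronic energies in the gas phase, barriers from the reactant at its lowest located minimum; both levels on geometries from B3LYP-D3(BJ)/def2-SVP. At M06-2X/def2-TZVP this step's barrier is 32.2 kcal/mol, at ωB97M-V/def2-TZVP 35.3 kcal/mol: a move by +3.1 kcal/mol. Of its class 109 steps are computed alike: for them that move has a median of +2.7 kcal/mol, and eight of ten lie between +2.5 kcal/mol and +3.0 kcal/mol: this step lies over the upper end of that span. The barrier at M06-2X/def2-TZVP with the class's median added came within 0.3 kcal/mol of the barrier at ωB97M-V/def2-TZVP in eight of ten or more of these steps: allow for as much on a next step of the class. Left as it stands, this step's 32.2 kcal/mol at M06-2X/def2-TZVP lies 3.1 kcal/mol from its barrier at ωB97M-V/def2-TZVP; the class's median added gives a sum of 34.9 kcal/mol, 0.4 kcal/mol away: outside the allowance. This step is one of the 109 steps counted.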